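`CS[C:8](=[S:2])[O:4][CH2:6]/[CH:1]=[CH:3]/CC#N`

One bond has to be made and one has to be broken: S2-C3 forms and O4-C6 breaks. The reaction as drawn is `CS[C:8](=[S:2])[O:4][CH2:6]/[CH:1]=[CH:3]/CC#N>>CS[C:8]([S:2][C@@H:3](CC#N)[CH:1]=[CH2:6])=[O:4]`. The step drawn here, read from left to right, is a [3,3] rearrangement of an O-allylic thiono compound to the S-allylic thiolo compound, drawn as one step.

On the left, C8 carries a methylthio group, a double bond to the sulfur S2 and a single bond to the oxygen O4. O4 is joined to the methylene carbon C6, C6 is joined to C1, and C1 has a double bond to C3, which bears the cyanomethyl group. On the right, S2 is bonded to C3, and C3 keeps the cyanomethyl group and is joined to C1, whose double bond now goes to the terminal methylene carbon C6. C8 still carries the methylthio group and S2, and its double bond goes to O4. So C8-O4 rises to a double bond and S2-C8 drops to a single bond, while C6-C1 rises to a double bond and C1-C3 drops to a single bond. Read off the drawing, S2, C8, O4, C6, C1 and C3 form an unbroken chain, and the new bond S2-C3 joins its two ends. In the calculation the reacting atoms form a ring of six atoms at the transition state, and its shape is a boat: the six lie roughly as in the boat form of cyclohexane, not as in its chair form.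

For the numbers ahead, unless something else is named, an energy here is an electronic energy at B3LYP-D3(BJ)/def2-SVP in the gas phase and a barrier is counted from the minimum at the reactant end of the path. Likewise, charges are IAO charges and bond orders are Wiberg bond orders in the IAO basis.

Along the path the atoms to watch are S2 and C3, and O4 and C6. At 26% of the stretch of the path in which the bonds change, the electronic energy at B3LYP-D3(BJ)/def2-SVP in the gas phase is 23.8 kcal/mol above the minimum at the reactant end of the path, with S2-C3 at 2.65 Å (bond order 0.19), O4-C6 at 1.81 Å (0.54).

How high does the path reach? The calculation finds a 24.9 kcal/mol barrier in electronic energy above the minimum at the reactant end of the path at B3LYP-D3(BJ)/def2-SVP in the gas phase. Beside it stands a 30.8 kcal/mol barrier in electronic energy above the minimum at the reactant end of the path at ωB97M-V/def2-TZVP//B3LYP-D3(BJ)/def2-SVP in the gas phase.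

Where on the path does the transition state lie? 36% of the stretch of the path in which the bonds change lies before the transition state.

How far have the changing bonds come at that saddle point? At the transition state the two forming and breaking bonds stand, on average, at 43% of their change in bond order; under 40% counts as early and over 60% as late, so it is central; the per cent of the stretch measures something else, the place on the way. The path has a single stage.

Then attention returns to S2-C3 and O4-C6: at 50% of the stretch of the path in which the bonds change, the electronic energy at B3LYP-D3(BJ)/def2-SVP in the gas phase is 23.2 kcal/mol above the minimum at the reactant end of the path, with S2-C3 at 2.48 Å (bond order 0.46), O4-C6 at 2.10 Å (0.22).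

The point at 50% of that stretch is not the path's end: its energy stands 31.7 kcal/mol above the minimum at the product end of the path. The step comes out with a reaction energy of -8.5 kcal/mol in electronic energy between the minima at the two ends of the path at B3LYP-D3(BJ)/def2-SVP in the gas phase.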